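`[CH:2]#[N+:8][O-:9].C[C:5](C)=[CH2:4]`

One group is all that changes, and it stands on C2. Take `[CH:2]#[N+:8][O-:9]`, replace the hydrogen on C2 with a 4-fluorophenyl group, and you have `[O-:9][N+:8]#[C:2]c1ccc(F)cc1`. The partner in both reactions is `[CH2:4]=[C:5](C)C`. N8 and O9 stay as they were, as do the methylene end C4 and C5, which bears two methyl groups.

Where does the new group sit relative to the reacting atoms? Right on one of them: C2 is an atom that gains a bond. Follow the atoms and you see the same changes in both reactions. C2-C5 forms, O9-C4 forms, C2-N8 drops to a double bond and C5-C4 drops to a single bond. The products, `C[C:5]1(C)[CH:2]=[N:8][O:9][CH2:4]1` and `C[C:5]1(C)[CH2:4][O:9][N:8]=[C:2]1c1ccc(F)cc1`, each hold a ring of five atoms: C2, N8, O9, C4 and C5.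

So what should you ask? Does a group on C2 touch the barrier at all? Does it alter how far C2-C5 has come at the transition state? Does O9-C4, at the other end of the forming ring, register the change too? And does the energy of the whole step move?

Start with the barrier. The level is ωB97M-V/def2-TZVP//B3LYP-D3(BJ)/def2-SVP in the gas phase and the energies are given in electronic energy, unless something else is named; a barrier is counted from the separated molecules. Now put the two members side by side: going from the hydrogen member to the 4-fluorophenyl member lowers the barrier in electronic energy above the separated molecules at ωB97M-V/def2-TZVP//B3LYP-D3(BJ)/def2-SVP in the gas phase by 1.4 kcal/mol, from 18.6 kcal/mol to 17.2 kcal/mol.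

Next, look inside each transition state. How far have the new bonds come? Bond orders are Wiberg bond orders in the IAO basis, at B3LYP-D3(BJ)/def2-SVP. The group stands on C2. The bond to ask about next is C2-C5, and then O9-C4. The two members are about the same in the mean share of their change in bond order that the two forming bonds have made, the share of its change in bond order that C2-C5 has made and the share of its change in bond order that O9-C4 has made, all at the transition state.

Where does each transition state lie on the path? The transition state is early in both members.

How evenly do the two new bonds move in each member? The synchronicity at the transition state of the hydrogen member, 0.88, is smaller than that at the transition state of the 4-fluorophenyl member, 0.97.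

And where does the step end? Each member closes its ring, and the group on C2 remains the one difference between the products. The reaction energy in electronic energy between the separate, relaxed molecules of the two sides at ωB97M-V/def2-TZVP//B3LYP-D3(BJ)/def2-SVP in the gas phase for the hydrogen member, -46.2 kcal/mol, and that for the 4-fluorophenyl member, -46.0 kcal/mol, are about the same.

Now hold the two barriers up again, at the level of the geometries: the barrier in electronic energy above the separated molecules at B3LYP-D3(BJ)/def2-SVP in the gas phase for the hydrogen member, 14.1 kcal/mol, and that for the 4-fluorophenyl member, 13.2 kcal/mol, are about the same.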